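Start with the frontier orbitals, and name the molecules that own them: partner A is `CC(=O)[CH:4]=[N+:3]=[N-:1]`, which bears N1, N3 and C4, and partner B is `C/[N:5]=[CH:2]/CC(F)F`, which bears C2 and N5. On the side of partner A the calculation places the HOMO of partner A at -6.8 eV at B3LYP-D3(BJ)/def2-SVP, with the LUMO of partner A at -2.0 eV at B3LYP-D3(BJ)/def2-SVP. Partner B has the HOMO of partner B at -7.1 eV at B3LYP-D3(BJ)/def2-SVP, with the LUMO of partner B at -0.4 eV at B3LYP-D3(BJ)/def2-SVP. Two pairings of a filled with an empty orbital are possible, so which gap is the narrower? The gap from the HOMO of partner B to the LUMO of partner A at B3LYP-D3(BJ)/def2-SVP, 5.2 eV, is smaller than the gap from the HOMO of partner A to the LUMO of partner B at B3LYP-D3(BJ)/def2-SVP, 6.4 eV. Orbital energies alone leave the structural question open, and that needs the drawing.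

The reaction as drawn is `CC(=O)[CH:4]=[N+:3]=[N-:1].C/[N:5]=[CH:2]/CC(F)F>>CC(=O)[C@H:4]1[N:3]=[N:1][N:5](C)[C@H:2]1CC(F)F`.

The step drawn here, read from left to right, is a 1,3-dipolar cycloaddition of a diazo compound to an imine.

What has to happen to the atoms? Two bonds form, C4-C2 and N1-N5. C4-N3 drops to a single bond, and C2-N5 drops to a single bond. The product holds a five-membered ring of C4, N3, N1, N5 and C2. The carbonyl group stands on C4, the difluoroethyl group on C2 and the methyl group on N5. Three things need knowing at the transition state: how long the new bonds are, how far each has come, and where the saddle point lies between the two ends.

The lengths can be stated directly. The optimised structure has C4-C2 at 2.06 Å and N1-N5 at 2.06 Å at the transition state. The ring supplies the yardstick, with C4-C2 measuring 1.54 Å at the product end of the path and N1-N5 measuring 1.35 Å.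

Lengths alone do not say how much bonding is present, and a second measure is needed: charges are IAO charges and bond orders are Wiberg bond orders in the IAO basis, at B3LYP-D3(BJ)/def2-SVP. The two new bonds show a bond order of 0.47 for C4-C2 at the transition state and a bond order of 0.39 for N1-N5. C4-C2 has made 48% of its change in bond order, and N1-N5 has made 33% of its change in bond order. What of the bonds of the starting framework? Here the values are a bond order of 1.12 for C4-N3, a bond order of 1.45 for C2-N5 and a bond order of 2.33 for N3-N1. And the position of the saddle point? On average the two forming bonds stand at 40% of their change in bond order, and the saddle point is central. Does anything stand between the two ends of the path? The path has a single stage. Which partner gives up charge on the way to the saddle point? Partner A has given up 0.08 e of charge at the transition state, and partner B has taken up 0.08 e of charge at the transition state.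

Energies need a stated convention: barriers are counted from the separated molecules; unless something else is named they are given in free energy (low modes after Grimme, 1 M), in the gas phase, at ωB97M-V/def2-TZVP//B3LYP-D3(BJ)/def2-SVP. How high is the climb? The calculation gives a barrier of 37.6 kcal/mol in free energy (low modes after Grimme, 1 M) above the separated molecules at ωB97M-V/def2-TZVP//B3LYP-D3(BJ)/def2-SVP in the gas phase. What does it cost to bend each partner into shape? The electronic distortion energy of partner A at B3LYP-D3(BJ)/def2-SVP in the gas phase, 30.2 kcal/mol, is larger than that of partner B, 12.6 kcal/mol. What do the bent partners get back from each other? The answer is an electronic interaction energy of -22.2 kcal/mol between the two distorted partners at the transition state at B3LYP-D3(BJ)/def2-SVP in the gas phase.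

One question remains: where does the step end? The calculation arrives at a reaction energy in free energy (low modes after Grimme, 1 M) between the separate, relaxed molecules of the two sides at ωB97M-V/def2-TZVP//B3LYP-D3(BJ)/def2-SVP in the gas phase that comes to -1.2 kcal/mol.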